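`O=c1o[cH:4][cH:3][cH:8][cH:7]1.CS/[CH:6]=[CH:1]/C`

Two bonds have to be made, C7-C6 and C4-C1, and the drawing breaks none: `O=c1o[cH:4][cH:3][cH:8][cH:7]1.CS/[CH:6]=[CH:1]/C>>CS[C@@H:6]1[C@H:7]2C(=O)O[C@H:4]([CH:3]=[CH:8]2)[C@H:1]1C`. The step drawn here, read from left to right, is a Diels-Alder reaction of a 2-pyrone with an alkene. Both new bonds join a ring carbon of the pyrone to a carbon of the alkene double bond. In the pyrone `O=c1o[cH:4][cH:3][cH:8][cH:7]1`, C4 is bonded to the ring oxygen and C7 to the carbonyl carbon, with C3 and C8 linking the two. In the alkene `CS/[CH:6]=[CH:1]/C`, C6 carries the methylthio group and C1 the methyl group. C6 therefore becomes joined to the carbon that holds the carbonyl group, and C1 to the carbon that holds the ring oxygen. In the product `CS[C@@H:6]1[C@H:7]2C(=O)O[C@H:4]([CH:3]=[CH:8]2)[C@H:1]1C`, three routes lead from C4 to C7: one through C3 and C8, one through the ring oxygen and the carbonyl carbon, and one through C1 and C6. C6-C1 drops to a single bond, C7-C8 and C3-C4 each drop to a single bond, and C8-C3 rises to a double bond.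

Following the path takes energies and bond orders. Unless something else is named, barriers are counted from the complex of the two partners and given in electronic energy, in the gas phase, at B3LYP-D3(BJ)/def2-SVP. Bond orders are Wiberg bond orders in the IAO basis. The pairs to look at are C7 with C6 and C4 with C1: once 2% of the stretch of the path in which the bonds change lies behind, the electronic energy at B3LYP-D3(BJ)/def2-SVP in the gas phase has come to 9.0 kcal/mol above the complex of the two partners; C7-C6 measures 2.97 Å (bond order 0.03), C4-C1 measures 2.48 Å (0.09).

Where on the way does the transition state lie? 37% of the stretch of the path in which the bonds change lies before the transition state. How far have the bond changes come there? Judged by how far the bond changes have come at the transition state, 40% on average (under 40% early, over 60% late), the transition state is central; the per cent of the stretch says where it lies on the way, which is another measure. How high does it stand? The calculation gives a 22.9 kcal/mol barrier at B3LYP-D3(BJ)/def2-SVP in the gas phase, in electronic energy, above the complex of the two partners. A second level gives a 25.6 kcal/mol barrier at ωB97M-V/def2-TZVP//B3LYP-D3(BJ)/def2-SVP in the gas phase, in electronic energy, above the complex of the two partners. The path has a single stage.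

Do C4-C1 and C7-C6 change together or one after the other? Along the path C4-C1 changes before C7-C6. Which of the two has come further at the transition state? C4-C1 is further along than C7-C6 at the transition state. And where does each of them reach the midpoint of its change? C4-C1 reaches half of its change at 34% of the stretch of the path in which the bonds change, and C7-C6 reaches half of its change at 63% of that stretch.

What do C7-C6 and C4-C1 look like beyond the transition state? Once 75% of the stretch of the path in which the bonds change lies behind, the electronic energy at B3LYP-D3(BJ)/def2-SVP in the gas phase has come to 10.9 kcal/mol above the complex of the two partners; C7-C6 measures 2.17 Å (bond order 0.61), C4-C1 measures 1.59 Å (0.90). From the point at 75% of that stretch the energy has 27.5 kcal/mol yet to fall to the minimum at the product end of the path. The step comes out with a reaction energy of -16.6 kcal/mol at B3LYP-D3(BJ)/def2-SVP in the gas phase, in electronic energy, between the minima at the two ends of the path. On the same geometries the more reliable ωB97M-V/def2-TZVP gives this step a reaction energy of -24.1 kcal/mol.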